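We put the step on the board, `CC(=O)N(C)[CH2:7][C:4](=[O:6])[N-:9][Cl:1]>>CC(=O)N(C)[CH2:7][N:9]=[C:4]=[O:6].[Cl-:1]`, and begin with what sits on the reacting atoms. On the left, N9 carries the negative charge and also Cl1, and it is joined to the carbonyl carbon C4. That carbon has three neighbours: O6, N9 and the methylene carbon C7. C7 in turn sits on a nitrogen that bears a methyl group and an acetyl group, and no bond at that nitrogen changes as drawn.

Now we read across the arrow. The C7-N9 bond forms, the C7-C4 bond breaks and the N9-Cl1 bond breaks. C7 has moved from C4 to N9, and the chlorine stands alone on the right with the negative charge. The C4-N9 bond rises to a double bond.

As drawn, from left to right, this step is a Hofmann rearrangement of an N-haloamide anion to an isocyanate and a halide ion.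

Three questions go up beside the drawing. How high is the saddle point between these two ends? From which minimum do we count it? And what does each level of theory make of that height on the same geometries?

Energies are given in electronic energy at ωB97M-V/def2-TZVP//B3LYP-D3(BJ)/ma-def2-SVP (with p functions on hydrogen) in a conductor-like polarizable continuum model of water, unless something else is named, and a barrier is counted from the reactant at its lowest located minimum; the geometries were optimised in that medium too. For this step the calculation gives a 22.2 kcal/mol barrier in electronic energy above the reactant at its lowest located minimum at ωB97M-V/def2-TZVP//B3LYP-D3(BJ)/ma-def2-SVP (with p functions on hydrogen) in a conductor-like polarizable continuum model of water.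

Now the starting point of the count. The path has a minimum of its own at the reactant end, and that is a second place to start from. Counted from there, the same saddle point carries a 21.5 kcal/mol barrier in electronic energy above the minimum at the reactant end of the path at ωB97M-V/def2-TZVP//B3LYP-D3(BJ)/ma-def2-SVP (with p functions on hydrogen) in a conductor-like polarizable continuum model of water.

Next we turn to the level of theory. With the saddle point and the minima on both sides kept as optimised at B3LYP-D3(BJ)/ma-def2-SVP (with p functions on hydrogen), the barrier in electronic energy above the reactant at its lowest located minimum in a conductor-like polarizable continuum model of water comes to 13.6 kcal/mol at B3LYP-D3(BJ)/ma-def2-SVP (with p functions on hydrogen), 15.0 kcal/mol at B3LYP-D3(BJ)/def2-TZVP, 19.3 kcal/mol at PBE0-D3(BJ)/def2-TZVP and 22.2 kcal/mol at ωB97M-V/def2-TZVP.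

That leaves the far end of the path. The path shows a -44.6 kcal/mol reaction energy in electronic energy between the minima at the two ends of the path at B3LYP-D3(BJ)/ma-def2-SVP (with p functions on hydrogen) in a conductor-like polarizable continuum model of water. The step shows a -38.0 kcal/mol reaction energy in electronic energy between the minima at the two ends of the path at ωB97M-V/def2-TZVP//B3LYP-D3(BJ)/ma-def2-SVP (with p functions on hydrogen) in a conductor-like polarizable continuum model of water.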